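`O=C(C(F)(F)F)[C:4]1=[CH:6][CH2:9]C[CH2:1]1`

A trifluoroacetyl group sits on the ring carbon C4, with the methylene carbon C1 next to it and the methylene carbon C9 next to the alkene carbon C6: `O=C(C(F)(F)F)[C:4]1=[CH:6][CH2:9]C[CH2:1]1>>O=C(C(F)(F)F)[C:4]1=[CH:1]C[CH:9]=[CH:6]1.[H][H]`.

The step drawn here, read from left to right, is a loss of dihydrogen from a five-membered ring (a 1,4-elimination across the ring).

On the left stands `O=C([C:4]1=[CH:6][CH2:9]C[CH2:1]1)C(F)(F)F`, a cyclopentene whose double bond joins C4 and C6 and whose substituent at C4 is the trifluoroacetyl group. On the right stand two molecules: `O=C([C:4]1=[CH:1]C[CH:9]=[CH:6]1)C(F)(F)F`, a cyclopentadiene carrying the same group at C4, and `[H][H]`, dihydrogen. The new sigma bond is H9-H1, joining the two hydrogen atoms into a molecule of their own. Two bonds are gone, C9-H9 and C1-H1. In the reactant C1 and C9 each carry two hydrogens and no other substituent, with H1 on C1 and H9 on C9 as the atoms that leave; in the product each of these carbons carries one hydrogen. H1 and H9 start on ring carbons that are not bonded to each other, and one unlabelled ring methylene lies between C1 and C9. Within the ring, C6-C4 drops to a single bond, C4-C1 rises to a double bond and C9-C6 rises to a double bond.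

A single level serves throughout, B3LYP-D3(BJ)/def2-SVP in the gas phase, for geometries and harmonic frequencies too; throughout this class one molecule becomes two; the two reaction energies told here are taken between the separate, relaxed molecules of the two sides, as the product side's energy less the reactant side's; each species counts as an ideal gas at 1 atm, 298.15 K. This step's reaction energy is 33.5 kcal/mol in electronic energy and 17.7 kcal/mol in free energy: a correction of -15.8 kcal/mol. One molecule ends as two, so vibration has turned into free motion: the entropy term alone comes to -8.7 kcal/mol; zero-point energy and thermal enthalpy make up the other -7.1 kcal/mol of the correction. Taking every class together, over 8,144 computed steps in which one molecule becomes two, none larger than 24 non-hydrogen atoms, the corrections centre on a median of -15.1 kcal/mol, with four in five between -17.1 kcal/mol and -13.3 kcal/mol; without a class to go by, the estimate is the electronic reaction energy less 15.1 kcal/mol, give or take 2.0 kcal/mol. That margin comes from the steps counted, most of which lose a small molecule, and does not hold for every class: many steps that split a molecule take off about 18 kcal/mol. Among 210 counted steps of this class the median correction is -14.7 kcal/mol; -15.8 kcal/mol to -14.0 kcal/mol holds four in five; the step told here stands at the lower end of that range. For a further step of the class: take 14.7 kcal/mol off its electronic reaction energy to obtain the one in free energy; margin 1.1 kcal/mol (how far that range reaches from its median); such a margin covers the correction alone and says nothing of how accurate either reaction energy is. On this step, by the count of molecules alone, 33.5 kcal/mol less 15.1 kcal/mol gives 18.4 kcal/mol, 0.7 kcal/mol from the computed 17.7 kcal/mol: inside the count's margin of 2.0 kcal/mol. The class's rule yields 33.5 kcal/mol less 14.7 kcal/mol, that is 18.8 kcal/mol, and leaves 1.1 kcal/mol to the computed 17.7 kcal/mol: inside the class's margin of 1.1 kcal/mol; here the coarser rule comes nearer.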